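`CC[c:5]1o[cH:3][cH:8][cH:9]1.C/[N:1]=[CH:4]/c1ccoc1`

What happens to this furan and imine reaction when the ethyl group on C5 is exchanged for a methoxy group?

Let us start with the drawing of the ethyl member: `CC[c:5]1o[cH:3][cH:8][cH:9]1.C/[N:1]=[CH:4]/c1ccoc1>>CC[C@@:5]12O[C@@H:3]([CH:8]=[CH:9]1)[C@H:4](c1ccoc1)[N:1]2C`. In the furan ring, C3 and C5 flank the ring oxygen. C5 carries the ethyl group and C3 carries a hydrogen. On the imine, C4 carries a second furan ring and N1 carries a methyl group. Two bonds form, C3-C4 and C5-N1. In the same step C4-N1, C3-C8 and C5-C9 drop to single bonds and C8-C9 rises to a double bond. The methoxy member has `CO[c:5]1[cH:9][cH:8][cH:3]o1` as its substituted furan. The one change therefore sits on C5 itself, an atom that gains a bond.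

From the structures, the forecaster reasoned that positive character would gather at C5 in the transition state. It expected a methoxy group to steady that character directly through its lone pair and to make C3 a stronger nucleophile, and it thought an ethyl group would be a weak donor. It concluded that the methoxy member would have the lower barrier, and it put a size on the gap.

For the energies, unless something else is named, an energy here is an electronic energy at ωB97M-V/def2-TZVP on geometries from B3LYP-D3(BJ)/def2-SVP in the gas phase and a barrier is counted from the separated molecules. The blind forecast that the methoxy member would have the lower barrier holds: the barrier in electronic energy above the separated molecules at ωB97M-V/def2-TZVP//B3LYP-D3(BJ)/def2-SVP in the gas phase for the methoxy member, 22.7 kcal/mol, is lower than that for the ethyl member, 27.2 kcal/mol. On the size of the gap, the blind forecast of 4.0 kcal/mol for the gap by which the methoxy member would lie below the other, both barriers taken in electronic energy above the separated molecules at ωB97M-V/def2-TZVP//B3LYP-D3(BJ)/def2-SVP in the gas phase, came out 0.5 kcal/mol too small, which counts as a hit. Across the pair, the barrier in electronic energy above the separated molecules at ωB97M-V/def2-TZVP//B3LYP-D3(BJ)/def2-SVP in the gas phase of the ethyl member lies 4.5 kcal/mol above that of the methoxy member.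

Now look at each member's transition state, beginning with C5, the atom that carries the change. Bond orders are Wiberg bond orders in the IAO basis and charges are IAO charges, at B3LYP-D3(BJ)/def2-SVP. At this atom, the charge on C5 at the transition state of the methoxy member, 0.44 e, is more positive than that at the transition state of the ethyl member, 0.28 e. The partner of C5 in the forming C5-N1 bond is N1, where the charge on N1 at the transition state of the methoxy member, -0.33 e, is more negative than that at the transition state of the ethyl member, -0.29 e. Next, the student may ask how evenly the two new bonds form: the synchronicity at the transition state of the ethyl member, 0.93, is smaller than that at the transition state of the methoxy member, 0.99. As for its place along the path, the transition state is central in both members. On the remaining measures of progress, the two members are about the same in the mean share of their change in bond order that the two forming bonds have made, the charge on C3 and the charge on C4, all at the transition state.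

The step ends at the bicyclic product, drawn for the ethyl member as `CC[C@]12C=C[C@H](O1)[C@H](c1ccoc1)N2C`, and for the two ends of the path, the reaction energy in electronic energy between the separate, relaxed molecules of the two sides at ωB97M-V/def2-TZVP//B3LYP-D3(BJ)/def2-SVP in the gas phase for the methoxy member, -7.8 kcal/mol, is lower than that for the ethyl member, -2.0 kcal/mol. The pair can also be read with the method used for the geometries: the barrier in electronic energy above the separated molecules at B3LYP-D3(BJ)/def2-SVP in the gas phase for the ethyl member, 24.9 kcal/mol, is higher than that for the methoxy member, 19.9 kcal/mol.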